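Begin at the reactant end of the path, before any bond has started to change, with one molecule: `COC(OC)[C@@H:5]1[CH2:6][C@@H:2]2[CH:1]=[CH:10][C@H:7]1[CH:9]=[CH:8]2`. The step as drawn is `COC(OC)[C@@H:5]1[CH2:6][C@@H:2]2[CH:1]=[CH:10][C@H:7]1[CH:9]=[CH:8]2>>COC(OC)[CH:5]=[CH2:6].[cH:2]1[cH:1][cH:10][cH:7][cH:9][cH:8]1`. As drawn, from left to right, this step is a retro-Diels-Alder loss of an alkene from a bicyclooctadiene to an arene.

Read the reactant by its framework. Eight carbons make it up, and three six-membered rings share the two bridgehead carbons C2 and C7. Three bridges join those two atoms. One runs through C1 and C10, which carry a double bond; one runs through C8 and C9, which carry the other double bond; the third runs through C6 and C5, and it is saturated. C2 is bonded to C1, C8 and C6, and C7 is bonded to C10, C9 and C5. Each bridgehead carries one hydrogen.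

The one substituent on the framework sits on C5: a dimethoxymethyl group, a carbon that bears two methoxy groups and one hydrogen. C5 itself carries one hydrogen as well. C6 is a methylene carbon with two hydrogens and no substituent. C7, the neighbour of C5, and C2, the neighbour of C6, bear no group beyond their hydrogen, and the four alkene carbons C1, C10, C8 and C9 each bear one hydrogen. The two ring bonds at the saturated bridge therefore differ as drawn: C7-C5 ends at the carbon with the group, C2-C6 at the methylene carbon.

Between the two ends of the path, C2-C6 and C7-C5 break. No new bond joins atoms that were apart. The saturated bridge leaves as a molecule of its own, `[CH2:6]=[CH:5]C(OC)OC`: C5-C6 rises to a double bond, and C5 bears the dimethoxymethyl group as an alkene carbon. The six remaining carbons, C2, C1, C10, C7, C9 and C8, make up the ring of benzene, `[cH:2]1[cH:1][cH:10][cH:7][cH:9][cH:8]1`. C2-C1, C2-C8, C10-C7 and C7-C9, drawn single in the reactant, gain double-bond character in that ring; C1-C10 and C9-C8, drawn double in the reactant, are ring bonds of benzene in the product. The bonds of the dimethoxymethyl group are unchanged as drawn.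

Where, on the path between these two ends, does the saddle point stand?

How far a bond has come means the share that it has made of its change in Wiberg bond order between the path's two ends; energies are electronic, at B3LYP-D3(BJ)/def2-SVP, in the gas phase, counted from the minimum at the reactant end of the path. This step's barrier is 28.5 kcal/mol and its reaction energy -6.7 kcal/mol. The saddle point has C2-C6 at 2.07 Å (bond order 0.50) and C7-C5 at 2.13 Å (bond order 0.45). On the mean the two breaking bonds have come 50% of their way at the saddle point; the 43 steps of its class computed alike show a median of 50%, eight of ten between 49% and 50%: this step lies at the upper edge of that span. These steps split at their median reaction energy, -10.3 kcal/mol: the more downhill half has its saddle points at a median of 49%, the other half at 50%: in this class the two halves do not part clearly; this step is of the less downhill half. Beside two other classes computed alike, from the most downhill on, each with its median reaction energy and the median of how far the bonds have come at its saddle points: a diimide reduction of an alkene, 222 steps: -71.4 kcal/mol, 21%; this step's class, 43 steps: -10.3 kcal/mol, 50%; a 1,3-dipolar cycloaddition of nitrous oxide to an alkene, 71 steps: +0.9 kcal/mol, 42%. At the more reliable ωB97M-V/def2-TZVP the median reaction energy for the 1,3-dipolar cycloaddition of nitrous oxide to an alkene would be about -5 kcal/mol in place of +0.9 kcal/mol, so over half of the steps counted for it are downhill, not uphill.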